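Take the step as drawn: `n1c(C)c(C(c2ccccc2)=O)cc2c1[c:7](c(cc2Br)Br)[O-:4].[CH3:3][Br:1]>>C(=O)(c1c(C)nc2c(c(Br)cc(Br)[c:7]2[O:4][CH3:3])c1)c1ccccc1.[Br-:1]`. O4 carries the negative charge and sits on C7, a ring carbon flanked by a carbon bearing bromine and by the ring-fusion carbon bonded to the ring nitrogen. C3 carries three hydrogens and Br1, and nothing else. Between the two sides, O4-C3 forms and C3-Br1 breaks, and Br1 appears as bromide. The change drawn is a halide displacement at carbon by an aryloxide.

A sceptic asks what "the barrier" of this step refers to. Which kind of energy is being quoted, and from which zero is it counted? Behind the geometries and energies stands a neural network potential, OrbMol v2. For everything below, energies are gas-phase electronic energy, counted from the separated molecules, unless noted.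

What does the bare electronic energy say about the saddle point? The step has a 5.0 kcal/mol barrier above the separate molecules, in electronic energy. The path was traced from a single initial conformer.

What becomes of that number when the kind of energy changes? The next kind available here is free energy, and its soft vibrations need a stated treatment. In the treatment after Grimme, each vibration's entropy lies between that of a harmonic oscillator and that of a free rotor, the softer vibrations lying closer to the rotor, while zero-point energy and enthalpy stay harmonic. With this treatment, the same saddle point carries an 18.2 kcal/mol barrier above the separated molecules, in free energy (low modes treated after Grimme, at 298 K and 1 atm). Put as a shift, free energy in place of electronic energy lifts the barrier from the separate molecules by 13.2 kcal/mol.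

One question remains open: does the number change if the two partners are taken as bound to each other, and by how much? From the partners' complex the electronic barrier is 11.7 kcal/mol higher than from the isolated molecules. Taken that way, the step has a 16.7 kcal/mol barrier above the complex of the two partners, in electronic energy. The free-energy counterpart is a 17.8 kcal/mol barrier above the complex of both partners, in free energy. The potential imitates ωB97M-V in def2-TZVPD.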